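`C[C:2](c1ccccc1)=[N+:6]=[N-:9].N#C[C:8]#[CH:4]>>C[C@:2]1(c2ccccc2)[N:6]=[N:9][CH:4]=[C:8]1C#N`

`CC(=O)[C:2](C)=[N+:6]=[N-:9].N#C[C:8]#[CH:4]>>CC(=O)[C@@:2]1(C)[N:6]=[N:9][CH:4]=[C:8]1C#N`

The two reactions drawn here belong to one class: read from left to right, each is a 1,3-dipolar cycloaddition of a diazo compound to an alkyne.

The single change between the two structures is one group on C2 of the diazo compound: a phenyl group in the phenyl member, an acetyl group in the acetyl member. In both members C2 also carries a methyl group and is doubly bonded to N6, which is doubly bonded to the terminal N9, with a formal positive charge on N6 and a formal negative charge on N9. The partner in both members is cyanoacetylene, whose triple bond joins C8, bearing the cyano group, to C4, bearing a hydrogen. Two bonds form: C2-C8 and N9-C4. C2-N6 drops to a single bond, and C8-C4 is a triple bond in the alkyne and a double bond in the product. The changed group stands directly on C2, an atom that gains a bond, and its own attachment to C2 stays intact. Each product is a five-membered ring of C2, N6, N9, C4 and C8, with a double bond between the two nitrogens and the cyano group still on C8. In that ring C2 carries four different substituents: the methyl group, the changed group, N6 and C8.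

One set of geometries, from B3LYP-D3(BJ)/def2-SVP, serves both levels; either member's barrier starts from the separated molecules; which barrier is the lower is said only for gaps over 1.0 kcal/mol; the barriers are given in electronic energy, in the gas phase. At M06-2X/def2-TZVP one finds a barrier of 10.6 kcal/mol for the phenyl member and of 16.2 kcal/mol for the acetyl member; the phenyl member's is the lower by 5.6 kcal/mol. The phenyl member comes to a barrier of 8.8 kcal/mol at ωB97M-V/def2-TZVP, the acetyl member to one of 14.5 kcal/mol; the phenyl member's is the lower by 5.7 kcal/mol. The barriers move by -1.8 kcal/mol for the phenyl member and by -1.7 kcal/mol for the acetyl member between M06-2X/def2-TZVP and ωB97M-V/def2-TZVP; the acetyl member's barrier less the phenyl member's makes a gap of +5.6 kcal/mol before the change and of +5.7 kcal/mol after, a move of 0.1 kcal/mol. Taking the counted pairs of the class together, 329 pairs of 315 reactions, the same change of level moves a barrier by 1.7 kcal/mol in the median and a pair's gap by 0.2 kcal/mol, sizes without sign; eight of ten gaps move by 0.5 kcal/mol or less; counted over the 252 pairs whose gap is called at M06-2X/def2-TZVP: the same order at ωB97M-V/def2-TZVP in 239, the other order in none, too close to call in 13; this pair is one of those counted. For a further pair of this class, take the gap at M06-2X/def2-TZVP as the estimate of the gap at ωB97M-V/def2-TZVP, usually to within 0.5 kcal/mol; the barriers themselves move at least twice as far: 1.7 kcal/mol in the median against 0.2 kcal/mol; these numbers leave aside how near either level comes to the truth. This pair's gap moves by 0.1 kcal/mol, within the allowance of 0.5 kcal/mol; the phenyl member has the lower barrier at M06-2X/def2-TZVP and at ωB97M-V/def2-TZVP alike: the order holds.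

How often such an estimate holds was counted on some computed cases of the class; for further cases it may hold less often.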